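`CCC[C:9]#[N+:3][CH-:1][C:5](C)=[CH2:8]>>CCC[C:9]1=[N:3][CH:1]=[C:5](C)[CH2:8]1` and `COC(=O)c1ccc([C:9]#[N+:3][CH-:1][C:5](C)=[CH2:8])cc1>>COC(=O)c1ccc([C:9]2=[N:3][CH:1]=[C:5](C)[CH2:8]2)cc1`.

Each of the two reactions drawn here, read from left to right, is a 1,5-electrocyclisation of a C-vinyl nitrile ylide.

The single change between the two structures is the group on C9: a straight chain of three carbons in the propyl member, and a benzene ring bearing a methyl ester in the 4-(methoxycarbonyl)phenyl member. In the latter group, the ester stands on the ring carbon opposite the one bonded to C9. The remainder of each reactant is identical. C9 is triple-bonded to N3, which carries a formal positive charge. N3 is bonded to C1, a carbon with one hydrogen and a formal negative charge. C1 is bonded to C5, which bears a methyl group and is double-bonded to the terminal methylene carbon C8. These atoms make up an open chain with C9 and C8 at its ends. In both reactions, C9-C8 forms as the one new bond, and no bond breaks as drawn. C9-N3 is drawn triple in the reactant and double in the product. C5-C8 drops to a single bond, and C1-C5 rises to a double bond. The varied group therefore stands directly on an atom of the new bond. Each product is a neutral five-membered ring with one nitrogen atom. Its ring runs through C9, N3, C1, C5 and C8 and back to C9, with the varied group on C9, the methyl group on C5, and C8 as a ring methylene.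

The barriers are told in electronic energy, all of them at B3LYP-D3(BJ)/def2-SVP; two barriers that lie 1.0 kcal/mol or less apart count as too close to call; the geometries come from the gas phase for both media; for either member a barrier is the height above the reactant at its lowest located minimum.

The propyl member comes to a barrier of 14.1 kcal/mol in the gas phase, the 4-(methoxycarbonyl)phenyl member to one of 12.6 kcal/mol, a gap of 1.5 kcal/mol with the 4-(methoxycarbonyl)phenyl member as the lower.

In a conductor-like polarizable continuum model of toluene, the propyl member has a barrier of 13.6 kcal/mol and the 4-(methoxycarbonyl)phenyl member one of 12.7 kcal/mol: 0.9 kcal/mol apart, and so too close to call.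

The barriers move by -0.5 kcal/mol for the propyl member and by +0.1 kcal/mol for the 4-(methoxycarbonyl)phenyl member between the gas phase and the conductor-like model of toluene; the gap, the 4-(methoxycarbonyl)phenyl member's barrier less the propyl member's, goes from -1.5 kcal/mol to -0.9 kcal/mol: a move of 0.6 kcal/mol.

Among 112 counted pairs that 98 reactions of the class form, by size, the median move is 0.1 kcal/mol for a barrier and 0.1 kcal/mol for a gap, and eight gaps of ten move by 0.3 kcal/mol or less; where the gap is called in the gas phase, in 57 pairs, the order holds in the conductor-like model of toluene in 53, turns in none and is too close to call in 4; the count holds this pair too.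

Should a further pair of this class come up, the gap in the conductor-like model of toluene is usually found within 0.3 kcal/mol of the gap in the gas phase; against a gap's 0.1 kcal/mol, a barrier's own median move is 0.1 kcal/mol: no more; none of these numbers says how accurate the continuum model is.

Here the gap moves by 0.6 kcal/mol and so lies beyond the 0.3 kcal/mol that eight of ten keep; the order of the two is called in the gas phase and too close to call in the conductor-like model of toluene.

How often such an estimate holds was counted on some computed cases of the class; for further cases it may hold less often.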